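Notes to self, drawings up top. `[H]/N=[CH:7]\[CH:12](C)/[C:8](O)=[CH:4]/C>>[H]/N=[CH:7]\[CH:4](C)/[C:8](O)=[CH:12]\C` is the first reaction and `Cc1cn([CH3:9])[n:5][cH:11]1>>Cc1c[n+]([CH2-:9])[nH:5][cH:11]1` is the second reaction. Do the shift of an imine carbon from one end of an enol to the other and the hop of a methyl hydrogen onto the neighbouring ring nitrogen of a pyrazole keep their barriers close together, from electronic energy at one end of the series to free energy at the other?

Start with the left side of the first reaction, `[H]/N=[CH:7]\[CH:12](C)/[C:8](O)=[CH:4]/C`. Walk along the chain from the nitrogen end. A nitrogen carrying one hydrogen is double-bonded to C7, and C7 has one hydrogen of its own: an imine, with nothing on the nitrogen beyond that hydrogen. C7 is singly bonded to C12, a saturated carbon whose other partners are a methyl group, one hydrogen and C8. C8 carries a hydroxyl group and a double bond to C4, and C4 carries one hydrogen and a methyl group. That end of the molecule is an enol. Counting bonds to hydrogen off the drawing: one on the nitrogen, one on C7, one on C12, one on the oxygen, one on C4 and three on each methyl group, eleven in all.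

Now the right side, `[H]/N=[CH:7]\[CH:4](C)/[C:8](O)=[CH:12]\C`. The same atoms come back in a new arrangement. C7 keeps its nitrogen and its hydrogen and is now singly bonded to C4. C4 is the saturated carbon here, with its methyl group and its hydrogen. C8 keeps the hydroxyl group, and its double bond now runs to C12, which keeps its own methyl group and hydrogen.

C7-C4 forms and C12-C7 breaks: the imine carbon leaves one end of the enol unit and lands on the other. C12-C8 rises to a double bond and C8-C4 drops to a single bond: the carbon-carbon double bond has shifted along the chain. At the transition state the reacting atoms C7, C12, C8 and C4 make a ring of four atoms. What is there at the end that was absent at the start is one new carbon-carbon single bond and one new double-bond position; every bond to hydrogen on the left is still there on the right.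

The second reaction starts from `Cc1cn([CH3:9])[n:5][cH:11]1`. That is a pyrazole: a five-membered ring of three carbons and two adjacent nitrogens. One ring nitrogen carries a methyl group made of C9 and three hydrogens, and H9 is one of those hydrogens. Its neighbour in the ring is N5, which carries nothing beyond its two ring bonds. On its other side N5 is bonded to C11, a ring carbon with one hydrogen. The next ring carbon along carries the second methyl group, and the remaining ring carbon, with one hydrogen, closes the ring back to the methylated nitrogen. Off the drawing the bonds to hydrogen come to eight: three on C9, three on the other methyl group, one on C11 and one on the remaining ring carbon.

The right side is `Cc1c[n+]([CH2-:9])[nH:5][cH:11]1`. The former H9 now sits on N5, and C9 is left as a methylene end with two hydrogens. The drawing puts a formal minus charge on C9 and a formal plus charge on the ring nitrogen that carries it. N5-H9 forms and C9-H9 breaks. The five ring atoms stand in the same order as before, and the methyl group on the ring carbon stays where it was. New at the end are a bond from nitrogen to hydrogen and a pair of opposite formal charges on adjacent atoms.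

Now the two side by side. Each drawing has one molecule on the left and one on the right, with the same atoms on both sides. In the enol the moving group goes from C12 to C4, both of them bonded to C8. In the pyrazole the moving atom goes from C9 to N5, both of them bonded to the methylated ring nitrogen. What moves is a whole imine group in the one and a single hydrogen in the other. The enol is an open chain and ends with no formal charges; the pyrazole is a ring and ends with two. The enol has oxygen and one nitrogen among its heavy atoms, the pyrazole two nitrogens and carbon besides.

Setting the two drawings next to each other once more, one or more of the bonds that form or break in the second reaction end at a hydrogen atom, in the first reaction none does; both start from one molecule and end as one; the two are paired because their electronic barriers lie within 5.0 kcal/mol, their heavy atoms within three, they share no molecule and are not of one class.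

All barriers here stand at ωB97M-V/def2-TZVP on geometries from B3LYP-D3(BJ)/def2-SVP in the gas phase; each barrier is counted from the minimum at the reactant end of the path. Zero-point and thermal terms come from a frequency calculation at B3LYP-D3(BJ)/def2-SVP, at 298.15 K.

From electronic energy to free energy, the first reaction's barrier in kcal/mol reads 69.3 (electronic energy), 66.6 (zero-point energy added), 66.2 (enthalpy), 67.8 (free energy, harmonic, 1 atm), 67.3 (free energy, low modes after Grimme, 1 M).

The barrier of the second reaction, kind by kind, in kcal/mol: 70.1 (electronic energy), 66.4 (with zero-point energy), 66.1 (enthalpy), 67.1 (free energy, harmonic, 1 atm), 66.8 (free energy, low modes after Grimme, 1 M).

A move of the standard state from 1 atm to 1 M changes neither free-energy barrier: one species goes in and one saddle point comes out in each reaction. Apart from the standard state, the last step moves the first reaction's barrier by -0.5 and the second's by -0.3 kcal/mol: the low modes' treatment after Grimme.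

The two barriers lie within 1.0 kcal/mol of each other at both ends of the series, in electronic energy and in free energy (low modes after Grimme, 1 M). Zero-point energy changes the first reaction's barrier less the second's by +1.0, the step to enthalpy by -0.1, the step to free energy by +0.6 and the last step by -0.2 kcal/mol: +1.3 kcal/mol in all, from -0.8 kcal/mol in electronic energy to +0.5 kcal/mol in free energy (low modes after Grimme, 1 M); a plus raises the first reaction's barrier against the second's. No other step moves the gap as far as zero-point energy does; among pairs of this kind (a hydrogen at the changing bonds in one reaction alone; both from one molecule to one) drawn as this one is, computed alike, in which one step leads at all, it is that step in 74 of every 100. With zero-point energy the second reaction's barrier changes by -3.7 and the first reaction's by -2.7 kcal/mol: the lower step, by 1.0 kcal/mol, is the second reaction's.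

C9-H9, which breaks in the second reaction, sits on the methyl group carried by the ring nitrogen next to N5. In the calculation, the first reaction has eleven modes above 2,500 cm-1 in the reactant and eleven at the saddle point; the second has eight and seven; in both the first count equals the number of bonds to hydrogen atoms; the second reaction has one such mode fewer at its saddle point and one bond to hydrogen that breaks, C9-H9; the first reaction has none fewer and none that breaks. With the stretches of the bonds to hydrogen kept apart from everything else, in the enol and in the pyrazole alike, the modes above 2,500 cm-1 move the first reaction's barrier by +0.3 and the second's by -4.4 kcal/mol: the second reaction's part is the lower by 4.7 kcal/mol; all other modes together move the first's by -3.0 and the second's by +0.7 kcal/mol.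

Our pair has its hydrogen, H9, in the second reaction, and the zero-point step is the lower where a hydrogen is among the atoms whose bonds form or break, as in 79 of 100 pairs of this kind; here every pair of the kind is counted, whichever step leads, and only the two zero-point steps are compared. The modes above 2,500 cm-1 are the stretches of the bonds to hydrogen; in the second reaction the hydrogen whose bond breaks has no such stretch at the saddle point, and that stretch's zero-point energy comes off the barrier; the modes above 2,500 cm-1 put 4.7 kcal/mol between the two zero-point steps, and all other modes together take back 3.7 kcal/mol of it.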